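`Cl[C:7]#[N+:5][N-:1]c1ccccc1.C[C:2]#[C:4]c1ccco1`

C7-C2 and N1-C4 have to be made, and the triple bonds C7-N5 and C2-C4 have to be given up, in `Cl[C:7]#[N+:5][N-:1]c1ccccc1.C[C:2]#[C:4]c1ccco1>>C[c:2]1[c:7](Cl)[n:5][n:1](-c2ccccc2)[c:4]1-c1ccco1`. As drawn, from left to right, this step is a 1,3-dipolar cycloaddition of a nitrile imine to an alkyne. The molecule on the left is an open chain. C7 carries a chlorine atom and is triply bonded to N5, which bears the formal plus charge. N5 is singly bonded to N1, which bears the formal minus charge and carries a phenyl ring. The partner is an alkyne with two different ends: C2 carries a methyl group, and C4 carries a furan ring, joined through the ring carbon next to the oxygen. The chain also has two different ends, a carbon with chlorine and a nitrogen with phenyl. As drawn, the new bond C7-C2 joins the chlorine-bearing carbon to the methyl-bearing alkyne carbon, and the new bond N1-C4 joins the phenyl-bearing nitrogen to the furan-bearing alkyne carbon. The product is one neutral molecule, a pyrazole, whose ring of five atoms runs C2, C7, N5, N1, C4 and back to C2. On the product side, C7 and N5 are ring neighbours with no triple bond between them, and the same goes for C2 and C4. N5 carries no group of its own, and neither N5 nor N1 bears a formal charge. Both levels are run on one set of geometries, from B3LYP-D3(BJ)/def2-SVP; the comparison is of electronic energies in the gas phase; a reaction energy is the difference between the separate, relaxed molecules of the two sides. For this step the calculation gives a reaction energy of -109.4 kcal/mol at B3LYP-D3(BJ)/def2-SVP and of -101.2 kcal/mol at B3LYP-D3(BJ)/def2-TZVP: the reaction energy shifts by +8.2 kcal/mol. Among the 384 steps counted for this class, the median shift is +8.7 kcal/mol and eight of ten fall between +7.9 kcal/mol and +10.2 kcal/mol; this step, one of those counted, lies inside that span. On a further step of the class, the reaction energy at B3LYP-D3(BJ)/def2-TZVP is estimated as the one at B3LYP-D3(BJ)/def2-SVP plus 8.7 kcal/mol, allowing 1.5 kcal/mol, that span's farthest reach from its median; the margin is on the shift between the two levels alone, not on how accurate either level is. Applied to this step, the rule turns -109.4 kcal/mol into -100.7 kcal/mol (plus 8.7 kcal/mol); the value computed at B3LYP-D3(BJ)/def2-TZVP is -101.2 kcal/mol, a gap of 0.5 kcal/mol, inside the margin. On the same geometries the more reliable ωB97M-V/def2-TZVP gives this step a reaction energy of -114.2 kcal/mol.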